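The bonds that have to be made and broken carry their atom labels in the reaction as drawn: `COC[C@H:9](C)[OH:1].C1CC1[N:5]=[CH2:6]>>COC[C:9](C)=[O:1].C1CC1[NH:5][CH3:6]`. The step drawn here, read from left to right, is an uncatalysed transfer of two hydrogens from an alcohol to an imine. The alcohol `COC[C@H:9](C)[OH:1]` has its hydroxyl group on C9: O1 is bonded to C9 and carries H1. C9 also carries H9, a methyl group and a methoxymethyl group, and it is a stereocentre as drawn. The imine `[CH2:6]=[N:5]C1CC1` has a double bond between N5 and C6. C6 is a methylene end, and N5 carries a cyclopropyl group. On the product side stand the ketone `COC[C:9](C)=[O:1]` and the amine `[CH3:6][NH:5]C1CC1`. H9 passes from C9 to C6: H9-C9 breaks and H9-C6 forms. H1 passes from O1 to N5: O1-H1 breaks and H1-N5 forms. C9-O1 rises to a double bond, and C6-N5 drops to a single bond. In the ketone, C9 carries O1, the methyl group and the methoxymethyl group, and its stereocentre is gone. In the amine, N5 carries the cyclopropyl group, C6 and the former H1, and C6 is a methyl group with the former H9 as its third hydrogen. Both levels are run on one set of geometries, from B3LYP-D3(BJ)/def2-SVP; the energies are electronic, in the gas phase; by reaction energy is meant the difference between the separate, relaxed molecules of the two sides. At M06-2X/def2-TZVP this step's reaction energy is -6.2 kcal/mol; at ωB97M-V/def2-TZVP it is -7.6 kcal/mol: the reaction energy shifts by -1.4 kcal/mol. In this class, with 168 steps counted, the same change of level shifts the reaction energy by -1.2 kcal/mol in the median, by -1.6 kcal/mol to -0.9 kcal/mol in eight of ten; among those counted, this step lies inside that span. For a further step of this class, the class's rule gives that step's reaction energy at ωB97M-V/def2-TZVP as the one at M06-2X/def2-TZVP less 1.2 kcal/mol, allowing 0.4 kcal/mol, that span's farthest reach from its median; what the margin covers is the shift's spread among the counted steps, not the error of either level. This step by the rule: -6.2 kcal/mol less 1.2 kcal/mol comes to -7.4 kcal/mol, where ωB97M-V/def2-TZVP gives -7.6 kcal/mol, 0.2 kcal/mol away, inside the margin.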